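`O=[C:1]=[CH:3]Br.N#Cc1cccc([CH:8]=[O:6])c1>>N#Cc1cccc([C@@H:8]2[C@H:3](Br)[C:1](=O)[O:6]2)c1`

`O=[C:1]=[CH:3]F.N#Cc1cccc([CH:8]=[O:6])c1>>N#Cc1cccc([C@H:8]2[C@@H:3](F)[C:1](=O)[O:6]2)c1`

The two reactions shown share their class: either one, taken from left to right as drawn, is a [2+2] cycloaddition of a ketene with a carbonyl compound to a beta-lactone.

The bromo member and the fluoro member start from the same aldehyde, a benzaldehyde with a cyano group on the ring, whose carbonyl carbon is C8 and whose carbonyl oxygen is O6. Its partner on the left-hand side is in each case a ketene: C1 is the central carbon, doubly bonded to its oxygen and to C3, and C3 carries one hydrogen and a halogen. On the right-hand side stands a single molecule, a beta-lactone with a four-membered ring. Two bonds are new there, absent from the left-hand side: C3-C8 forms and C1-O6 forms. C3-C1 drops to a single bond, and C8-O6 drops to a single bond. The one group changed is the halogen: bromine in the bromo member, fluorine in the fluoro member. On each side it stands directly on C3, an atom whose bonds change. On the left-hand side C3 is the terminal carbon of the ketene; on the right-hand side it is a ring carbon between C1 and C8.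

Which member has the lower, that is the more negative, reaction energy is said only for differences above 1.0 kcal/mol; a reaction energy is, for both members, the difference between the separate, relaxed molecules of the two sides, left-hand side subtracted from right-hand side; the four reaction energies are electronic energies, computed for the gas phase; reactants and products keep the structures optimised at B3LYP-D3(BJ)/def2-SVP, at whichever level their energy is computed.

The bromo member has a reaction energy of -24.9 kcal/mol at B3LYP/def2-SVP, the fluoro member one of -35.2 kcal/mol: the fluoro member is lower in reaction energy by 10.3 kcal/mol.

The reaction energies at B3LYP-D3(BJ)/def2-SVP are -31.6 kcal/mol (the bromo member) and -39.8 kcal/mol (the fluoro member): the fluoro member is lower in reaction energy by 8.2 kcal/mol.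

The fluoro member's reaction energy less the bromo member's equals the energy of an exchange on paper, in which the fluoro member's reaction runs forwards and the bromo member's backwards.

From B3LYP/def2-SVP to B3LYP-D3(BJ)/def2-SVP, -6.7 kcal/mol is the shift of the bromo member's reaction energy and -4.6 kcal/mol that of the fluoro member's; the difference between the two changes by 2.1 kcal/mol, from -10.3 kcal/mol to -8.2 kcal/mol.

The count for this class covers 461 pairs built from 357 reactions: a reaction energy shifts by 5.4 kcal/mol in the median, a difference by 0.9 kcal/mol (sizes only); eight in ten differences change by 1.5 kcal/mol at most; a lower member can be named at B3LYP/def2-SVP in 396 pairs: at B3LYP-D3(BJ)/def2-SVP the same member is lower in 379, the other in none, and the call is too close in 17; that count includes this pair.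

If a further pair from the class is to be judged, take the difference at B3LYP-D3(BJ)/def2-SVP to be its value at B3LYP/def2-SVP: within 1.5 kcal/mol of that value eight times out of ten; in 379 of the 396 ranked pairs the lower member stays the same; for a single reaction energy the median shift is 5.4 kcal/mol, two times the difference's 0.9 kcal/mol or more; the counts compare one setting with the other and give no verdict on either level.

Carried over unchanged, this pair's difference would be off by 2.1 kcal/mol, outside the 1.5 kcal/mol allowed; the fluoro member stays the lower member, at B3LYP/def2-SVP and at B3LYP-D3(BJ)/def2-SVP.

How often such an estimate holds was counted on some computed cases of the class; for further cases it may hold less often.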